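`CO[C:2]1=[C:10](C)[N:3](c2ccccc2)[C:5](=[O:4])[C:7]1=[O:6]`

Notes to self, level comparison. The two bonds that have to break are N3-C5 and C5-C7, in `CO[C:2]1=[C:10](C)[N:3](c2ccccc2)[C:5](=[O:4])[C:7]1=[O:6]>>CO[C:2](/[C:10](C)=[N:3]/c1ccccc1)=[C:7]=[O:6].[C-:5]#[O+:4]`. Nothing new gets joined: every other change in the drawing is between atoms that were bonded already.

As drawn, from left to right, this step is a loss of carbon monoxide from a pyrrole-2,3-dione to an imidoylketene.

Reading the left side: the reactant is a five-membered ring. Going round it: C2, C10, N3, C5, C7. The methoxy group stands on C2, the methyl group on C10 and the phenyl group on N3, while C5 and C7 each carry a carbonyl oxygen, O4 and O6. Cut N3-C5 and C5-C7, and C5 leaves the ring with O4 as carbon monoxide. What stays behind is an open chain. In it, N3-C10 rises to a double bond, C7-C2 rises to a double bond, and C2-C10 drops to a single bond, while in the carbon monoxide C5-O4 rises to a triple bond. The three substituents stay on the atoms that held them.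

The saddle point of this step and the minima on both sides were optimised at B3LYP-D3(BJ)/def2-SVP in the gas phase. That is the geometry's own level. Three other levels come as single points on those structures: B3LYP-D3(BJ)/6-31G(d), which keeps the functional and swaps the basis set, then M06-2X/6-311+G(d,p) and ωB97X-D/6-311+G(d,p), which have a different functional each and share a basis set.

So, open questions. How high is the climb to the saddle point? How far apart do the levels put that number for this one step? And where does the product end of the path lie?

Convention for these notes: barriers are counted from the minimum at the reactant end of the path; unless something else is named they are given in electronic energy, in the gas phase, at B3LYP-D3(BJ)/def2-SVP.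

Taking the swap of basis set to begin with, in electronic energy in the gas phase, the change from B3LYP-D3(BJ)/def2-SVP to B3LYP-D3(BJ)/6-31G(d)//B3LYP-D3(BJ)/def2-SVP lowers the barrier, counted from the minimum at the reactant end of the path, by 3.1 kcal/mol. Next, in electronic energy in the gas phase, the change from B3LYP-D3(BJ)/def2-SVP to M06-2X/6-311+G(d,p)//B3LYP-D3(BJ)/def2-SVP lowers the barrier, counted from the minimum at the reactant end of the path, by 2.8 kcal/mol. And for the last of the three, in electronic energy in the gas phase, the change from B3LYP-D3(BJ)/def2-SVP to ωB97X-D/6-311+G(d,p)//B3LYP-D3(BJ)/def2-SVP moves the barrier, counted from the minimum at the reactant end of the path, by 1.0 kcal/mol, which counts as about the same.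

Now the barriers themselves, in that order of levels, with the geometry's own level at the head. Keeping the structures of the saddle point and of the minima on both sides as B3LYP-D3(BJ)/def2-SVP gave them, the barrier in electronic energy above the minimum at the reactant end of the path in the gas phase is 47.1 kcal/mol at B3LYP-D3(BJ)/def2-SVP, 44.0 kcal/mol at B3LYP-D3(BJ)/6-31G(d), 44.3 kcal/mol at M06-2X/6-311+G(d,p) and 48.1 kcal/mol at ωB97X-D/6-311+G(d,p).

Last, the two ends of the path. The calculation gives a reaction energy of 39.7 kcal/mol in electronic energy between the minima at the two ends of the path at B3LYP-D3(BJ)/def2-SVP in the gas phase. Next in the order stands a reaction energy of 37.1 kcal/mol in electronic energy between the minima at the two ends of the path at B3LYP-D3(BJ)/6-31G(d)//B3LYP-D3(BJ)/def2-SVP in the gas phase. After that comes a reaction energy of 31.2 kcal/mol in electronic energy between the minima at the two ends of the path at M06-2X/6-311+G(d,p)//B3LYP-D3(BJ)/def2-SVP in the gas phase. The set closes with a reaction energy of 35.5 kcal/mol in electronic energy between the minima at the two ends of the path at ωB97X-D/6-311+G(d,p)//B3LYP-D3(BJ)/def2-SVP in the gas phase.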